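`Br[C:3]#[N+:9][O-:5].CC(C)(C)/[CH:1]=[CH:4]/[N+](=O)[O-]>>CC(C)(C)[C@@H:1]1[C:3](Br)=[N:9][O:5][C@H:4]1[N+](=O)[O-]`

`Br[C:3]#[N+:9][O-:5].CC/[CH:1]=[CH:4]/[N+](=O)[O-]>>CC[C@@H:1]1[C:3](Br)=[N:9][O:5][C@H:4]1[N+](=O)[O-]`

Each of the two reactions drawn here, read from left to right, is a 1,3-dipolar cycloaddition of a nitrile oxide to an alkene.

One group differs between the two drawings: C1 carries a tert-butyl group in the tert-butyl member and an ethyl group in the ethyl member. Note for later: C1 is itself a reacting atom, as it takes on a new bond, and the changed group hangs directly on it, outside the ring that closes. In the tert-butyl group, the carbon bound to C1 bears three methyl groups; in the ethyl group, it is a methylene bearing one methyl group. The rest is drawn the same in both members.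

The first partner is the same molecule in both: a nitrile oxide with bromine on C3, C3 triple-bonded to N9, and O5 on N9, drawn with a positive charge on N9 and a negative charge on O5. The second partner is an alkene, C1 double-bonded to C4, with a nitro group on C4 and a hydrogen on each of these two carbons, the two groups drawn trans.

Two bonds form, C3-C1 and O5-C4, and no bond breaks as drawn. C1-C4 drops to a single bond, and C3-N9 goes from triple to double.

Each product is an isoxazoline, a five-membered ring of C1, C3, N9, O5 and C4. Bromine stays on C3, the nitro group on C4, and C1 and C4 are drawn as stereocentres.

Both kinds of energy rest on the geometries computed at B3LYP-D3(BJ)/def2-SVP, and the harmonic frequencies are computed there too; both members' barriers are counted from the separated molecules; which barrier is the lower is said only for gaps over 1.0 kcal/mol; every barrier below is computed at B3LYP-D3(BJ)/def2-SVP in the gas phase; the free energies are for 298.15 K, each molecule taken as an ideal gas at 1 atm; the free energy, unlike the electronic energy, counts that two separate molecules give up free motion to reach one saddle point.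

In electronic energy one finds a barrier of 6.4 kcal/mol for the tert-butyl member and of 5.5 kcal/mol for the ethyl member, a gap of 0.9 kcal/mol: too close to call.

The tert-butyl member's barrier stands at 19.8 kcal/mol and the ethyl member's at 18.4 kcal/mol in free energy; the gap is 1.4 kcal/mol, and the lower barrier is the ethyl member's.

Going from electronic energy to free energy, the barrier of the tert-butyl member moves by +13.4 kcal/mol, that of the ethyl member by +12.9 kcal/mol; the gap, the ethyl member's barrier less the tert-butyl member's, goes from -0.9 kcal/mol to -1.4 kcal/mol: a move of 0.5 kcal/mol.

Across 781 counted pairs of 884 reactions in this class, 13.0 kcal/mol is the median size of a barrier's move and 0.4 kcal/mol that of a gap's; eight of ten gaps move by 0.8 kcal/mol or less; 445 of the pairs have a gap that is called in electronic energy: in free energy the order is kept in 367 of these, turned round in none and too close to call in 78; the count holds this pair too.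

With a further pair of the class in view, the gap in electronic energy carries over to free energy as it is, within 0.8 kcal/mol in eight cases of ten; a barrier by itself moves by 13.0 kcal/mol in the median, at least twice as far as a gap (0.4 kcal/mol); what is counted is how the change of the kind of energy carries through a pair, not the error of the harmonic treatment.

Worked on this pair: a move of 0.5 kcal/mol, within the 0.8 kcal/mol that eight of ten keep; the order of the two is too close to call in electronic energy and called in free energy, with the ethyl member the lower.

How often such an estimate holds was counted on some computed cases of the class; for further cases it may hold less often.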